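`c1([C:7](=[O:2])[N:10]2[C@H:4]([CH3:9])[CH2:3][CH2:5][C@H:8]([CH2:6]2)[c:1]2nc(C(O)(C)C)c(o2)C2CC2)c(-n2nccn2)cccc1`

The part that moves is the ring C4-C3-C5-C8-C6-N10, and the groups on it ride along.

`c1([C:7](=[O:2])[N:10]2[C@H:4]([CH3:9])[CH2:3][CH2:5][C@H:8]([CH2:6]2)[c:1]2nc(C(O)(C)C)c(o2)C2CC2)c(-n2nccn2)cccc1`

No bond forms or breaks: this is a piperidine ring passing out of its chair. Around the ring, C9 is a methyl on C4, C1 is the oxazole carbon on C8, and N10 carries the acyl carbon C7, which leads to a benzene ring bearing a triazole. Both geometries and energies rest on a neural network potential, OrbMol v2. C9 on C4 is axial and C1 on C8 is axial in the starting chair.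

The forecaster started from N10, an amide nitrogen held almost planar with C7 in the plane of N10, C4 and C6, and reasoned that an equatorial C9 would run into the acyl group, leaving C9 axial and, across the ring, C1 axial as well. That cost looked modest to the forecaster, as N10 carries no axial partner and C1 faces just a single real syn-axial hydrogen, on C3. Leaving the chair meant eclipsing along C3-C5 and C5-C8, and the forecaster judged the amide end to make the ring somewhat easier to distort than cyclohexane, though C1 had to swing past hydrogens on C3 and C6 and C9 had to avoid the carbonyl or the aryl group. That pointed to a barrier a little under that of cyclohexane. For the end point the forecaster pictured a twist-boat with C9 still pseudoaxial and C1 moving toward pseudoequatorial, shedding its syn-axial contact and offsetting part of the usual penalty for such a form. The distant aryl triazole and hydroxyalkyl group were judged to add little.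

A chair stands at the start and a boat-like form at the end. The ring's puckering amplitude moves from 0.56 Å through 0.57 Å at the top of the barrier to 0.75 Å. The potential approximates ωB97M-V/def2-TZVPD. The sum of the three bond angles at N10 is about 360° in the chair, 360° at the top of the barrier and about 360° in the boat-like form. The departure from flat about N10-C7 is about 5° at the top of the barrier. Gas-phase electronic energy is meant, counted from the starting minimum. Getting over the top costs an 8.2 kcal/mol barrier. A single starting conformer underlies the barrier. For the barrier the guess was 9.8 kcal/mol, 1.6 kcal/mol too high. The second minimum sits 4.1 kcal/mol above the first. On the end minus the start the forecaster said 3.6 kcal/mol, which is 0.5 kcal/mol too low. That leaves 4.1 kcal/mol for the reverse step. A chair with an axial group need not be the lower of the ring's two chairs. This is the first leg of a ring inversion; the way on to the other chair was not computed.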